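`[CH:4]#[N+:3][NH-:2].C/[N:8]=[CH:9]/CC(F)(F)F`

A methyl group on N8 and a methylene carrying a trifluoromethyl group on C9 stand beside the reacting atoms of `[CH:4]#[N+:3][NH-:2].C/[N:8]=[CH:9]/CC(F)(F)F>>C[N:8]1[CH:4]=[N:3][NH:2][C@H:9]1CC(F)(F)F`. As drawn, from left to right, this step is a 1,3-dipolar cycloaddition of a nitrile imine to an imine.

What is each molecule? One partner, `[CH:4]#[N+:3][NH-:2]`, is a chain of three heavy atoms: C4, bearing one hydrogen, is triply bonded to N3, which carries a positive formal charge, and N3 is singly bonded to N2, which bears one hydrogen and a negative formal charge. The other partner, `C/[N:8]=[CH:9]/CC(F)(F)F`, has a carbon-nitrogen double bond, N8-C9, and C9 bears one hydrogen.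

Which bonds are new? Two bonds form: C4-N8 joins the carbon end of the chain to the imine nitrogen, and N2-C9 joins the nitrogen end of the chain to the imine carbon.

What becomes of the multiple bonds? N8-C9 drops to a single bond. C4-N3 is drawn as a double bond in `CN1C=NN[C@H]1CC(F)(F)F`.

What does the product contain? Its five-membered ring consists of C4, N3, N2, C9 and N8. No atom in that ring carries a formal charge, and C9 is drawn as a stereocentre.

No structure was relaxed in a solvent model: each such model acts on the gas-phase geometries as they are; the level is B3LYP-D3(BJ)/def2-SVP throughout, and the kind of energy is electronic; a barrier is counted from the separated molecules.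

This step's barrier stands at 5.9 kcal/mol in a conductor-like polarizable continuum model of acetonitrile and at 4.6 kcal/mol in the SMD (solvation model based on density) continuum model of acetonitrile; the shift with the change of model is -1.3 kcal/mol.

Taking the 38 counted steps of the class together, the median shift of the barrier is -0.9 kcal/mol; eight of ten lie between -1.5 kcal/mol and -0.3 kcal/mol; this step, itself counted, lies within that span.

For a further step that belongs to this class, take 0.9 kcal/mol off its barrier in the conductor-like model of acetonitrile to estimate the one in the SMD model of acetonitrile, plus or minus 0.6 kcal/mol (so far does the span reach from its median); the margin takes up the spread of the shift: how near a continuum model comes to a real solvent is another matter; at 0.6 kcal/mol the margin is over half of the median's 0.9 kcal/mol: the rule says which way the barrier shifts rather than how far.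

Carried out on this step, the rule gives 5.9 kcal/mol less 0.9 kcal/mol, that is 5.0 kcal/mol; computed in the SMD model of acetonitrile, the barrier is 4.6 kcal/mol, a distance of 0.4 kcal/mol, inside the margin; had nothing been taken off, 1.3 kcal/mol would lie between the two.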